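Look at the drawing with me: `O=C1CC[N+:6](=[CH2:7])[N-:1]1.CC(C)C[C:5]#[CH:8]>>CC(C)C[C:5]1=[CH:8][CH2:7][N:6]2CCC(=O)[N:1]21`. What sits on the reacting atoms? In the ring molecule, N1 carries the formal negative charge and stands next to the carbonyl carbon. N6 carries the formal positive charge and holds the methylene carbon C7 by a double bond. N1 and N6 are bonded to each other. In the alkyne, C8 bears a hydrogen and C5 bears the isobutyl group.

What must change? C7-C8 forms and N1-C5 forms. C7-N6 drops to a single bond, and C8-C5 drops to a double bond. The drawn product has two five-membered rings that share a nitrogen-nitrogen bond. As drawn, from left to right, this step is a 1,3-dipolar cycloaddition of an azomethine imine to an alkyne.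

What would you expect for the climb? The forecaster reasoned that an alkyl group would offer the alkyne no strong activation. It reasoned that placing the substituted C5 next to the ring nitrogen would push the barrier up. Bending the linear alkyne should push it up further. The carbonyl group on N1 should also temper that nitrogen's nucleophilicity.

And the far end of the path? Turning a triple bond into two new bonds and a ring double bond should drive the step forward. The forecaster expected the loss of charge separation to add to that driving force.

Now fix the convention: unless the sentence names something else, read every energy as electronic energy at ωB97M-V/def2-TZVP on geometries from B3LYP-D3(BJ)/def2-SVP in the gas phase and every barrier as measured from the separated molecules. The calculation gives a barrier that comes to 8.1 kcal/mol above the separated molecules, in electronic energy at ωB97M-V/def2-TZVP//B3LYP-D3(BJ)/def2-SVP in the gas phase. The blind forecast of 20.0 kcal/mol for the barrier in electronic energy above the separated molecules at ωB97M-V/def2-TZVP//B3LYP-D3(BJ)/def2-SVP in the gas phase turned out 11.9 kcal/mol too high.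

How does that number depend on the level, with the structures held in place? The barrier in electronic energy above the separated molecules in the gas phase, always with the saddle point and the minima on both sides as optimised at B3LYP-D3(BJ)/def2-SVP, comes to 2.7 kcal/mol at B3LYP-D3(BJ)/def2-SVP, 10.9 kcal/mol at B3LYP/6-31G(d), 7.6 kcal/mol at B3LYP-D3(BJ)/def2-TZVP, 5.7 kcal/mol at PBE0-D3(BJ)/def2-TZVP and 8.1 kcal/mol at ωB97M-V/def2-TZVP. What does each level do beside the one that supplied the geometries? Set against B3LYP-D3(BJ)/def2-SVP, B3LYP/6-31G(d)//B3LYP-D3(BJ)/def2-SVP raises the barrier, counted from the separated molecules, by 8.2 kcal/mol; both barriers are in electronic energy in the gas phase. Next, set against B3LYP-D3(BJ)/def2-SVP, B3LYP-D3(BJ)/def2-TZVP//B3LYP-D3(BJ)/def2-SVP raises the barrier, counted from the separated molecules, by 4.9 kcal/mol; both barriers are in electronic energy in the gas phase. Finally, set against B3LYP-D3(BJ)/def2-SVP, PBE0-D3(BJ)/def2-TZVP//B3LYP-D3(BJ)/def2-SVP raises the barrier, counted from the separated molecules, by 3.0 kcal/mol; both barriers are in electronic energy in the gas phase.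

Where does the step lead? The path closes with a reaction energy that comes to -50.8 kcal/mol between the minima at the two ends of the path, in electronic energy at ωB97M-V/def2-TZVP//B3LYP-D3(BJ)/def2-SVP in the gas phase. Beside it stands a reaction energy that comes to -51.8 kcal/mol between the minima at the two ends of the path, in electronic energy at B3LYP-D3(BJ)/def2-SVP in the gas phase. Next comes a reaction energy that comes to -60.8 kcal/mol between the separate, relaxed molecules of the two sides, in electronic energy at ωB97M-V/def2-TZVP//B3LYP-D3(BJ)/def2-SVP in the gas phase. The blind forecast of -47.0 kcal/mol for the reaction energy in electronic energy between the separate, relaxed molecules of the two sides at ωB97M-V/def2-TZVP//B3LYP-D3(BJ)/def2-SVP in the gas phase turned out 13.8 kcal/mol too high.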